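`Fc1ccc(/[CH:5]=[CH:4]/[O:9][CH2:6][CH:2]=[CH2:1])cc1`

One bond has to be made, C5-C1, and one has to be broken, O9-C6; nothing else in the drawn structures is created or destroyed outright. The starting material is `Fc1ccc(/[CH:5]=[CH:4]/[O:9][CH2:6][CH:2]=[CH2:1])cc1`, an allyl group hung through O9 on a vinyl carbon, C4, whose neighbour C5 carries the fluorophenyl ring. The product is `Fc1ccc([C@@H:5]([CH2:1][CH:2]=[CH2:6])[CH:4]=[O:9])cc1`. Reading the two drawings side by side, C4-O9 rises to a double bond and C5-C4 drops to a single bond. In the allyl part C6-C2 rises to a double bond while C2-C1 drops to a single bond. The six reacting atoms C1, C2, C6, O9, C4 and C5 form a ring of six atoms at the transition state, and its shape in the calculation is a chair.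

That is all the drawings tell. What remains open? Where on the path does the transition state lie? Do the making of C5-C1 and the breaking of O9-C6 run side by side, or does one of them take the lead? And how high is the barrier?

Two conventions are needed to walk the path with any rigour. On energies, what follows is electronic energy at B3LYP-D3(BJ)/def2-SVP in the gas phase wherever nothing else is named, with each barrier counted from the minimum at the reactant end of the path. On bonding, by bond order is meant the Wiberg bond order in the IAO basis.

The place to look on the way up is the pair of atoms at each open end of the ring: how close has C1 come to C5, and what is left between O9 and C6? In the calculation, at 24% of the stretch of the path in which the bonds change the electronic energy at B3LYP-D3(BJ)/def2-SVP in the gas phase is 22.8 kcal/mol above the minimum at the reactant end of the path, with C5-C1 at 2.51 Å (bond order 0.15), O9-C6 at 1.78 Å (0.61).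

A sceptic wants the top of the path located next, and the computed answer is that the transition state lies at 38% of the stretch of the path in which the bonds change. Its height is then the question. The path's own level yields a barrier of 25.1 kcal/mol in electronic energy above the minimum at the reactant end of the path at B3LYP-D3(BJ)/def2-SVP in the gas phase. A single-point energy on the same geometries returns a barrier of 30.2 kcal/mol in electronic energy above the minimum at the reactant end of the path at ωB97M-V/def2-TZVP//B3LYP-D3(BJ)/def2-SVP in the gas phase.

Beyond the top, the same two contacts deserve a second look, with the same two questions put to them: what is the distance between C5 and C1 now, and what bond order remains between O9 and C6? On the product side, at 52% of the stretch of the path in which the bonds change the electronic energy at B3LYP-D3(BJ)/def2-SVP in the gas phase is 23.0 kcal/mol above the minimum at the reactant end of the path, with C5-C1 at 2.24 Å (bond order 0.44), O9-C6 at 2.12 Å (0.23).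

The numbers at two points are there for the reader to set against each other. The question of sequence, though, needs a statement that covers the whole path and each bond's own course along it. Which of the two bonds changes ahead of the other? For this rearrangement the calculation finds that along the path C5-C1 lags behind O9-C6.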